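`CC(=O)[C:6](C)=[N+:3]=[N-:2].c1coc([C:9]#[CH:4])n1`

A ring of five reacting atoms, C6, N3, N2, C9 and C4, carries the bond changes at the saddle point of `CC(=O)[C:6](C)=[N+:3]=[N-:2].c1coc([C:9]#[CH:4])n1>>CC(=O)[C@@:6]1(C)[N:3]=[N:2][C:9](c2ncco2)=[CH:4]1`. The step drawn here, read from left to right, is a 1,3-dipolar cycloaddition of a diazo compound to an alkyne. In the diazo partner, C6 bears a methyl group and an acetyl group and is joined to N3, which in turn is joined to the terminal N2. In the alkyne, the triple bond C4-C9 carries a hydrogen at C4 and an oxazole ring at C9. Two bonds form, C6-C4 and N2-C9. C6-N3 drops to a single bond, and C4-C9 stands as a double bond in the product.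

The saddle point and the minima on both sides were optimised at B3LYP-D3(BJ)/def2-SVP in the gas phase; every other level is a single point on those geometries. How high does the saddle point stand above the separated molecules, and what energy separates the two sides of the step? How much do these numbers differ from level to level? Unless the sentence names something else, read every energy as electronic energy at B3LYP-D3(BJ)/def2-SVP in the gas phase and every barrier as measured from the separated molecules. The geometry's own level yields a barrier of 11.6 kcal/mol above the separated molecules, in electronic energy at B3LYP-D3(BJ)/def2-SVP in the gas phase. For the whole step, it yields a reaction energy that comes to -48.4 kcal/mol between the separate, relaxed molecules of the two sides, in electronic energy at B3LYP-D3(BJ)/def2-SVP in the gas phase.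

The first single point keeps the same basis set and leaves out the dispersion term. There the calculation gives a barrier of 18.9 kcal/mol above the separated molecules, in electronic energy at B3LYP/def2-SVP//B3LYP-D3(BJ)/def2-SVP in the gas phase. The whole step comes out with a reaction energy that comes to -41.3 kcal/mol between the separate, relaxed molecules of the two sides, in electronic energy at B3LYP/def2-SVP//B3LYP-D3(BJ)/def2-SVP in the gas phase. At B3LYP-D3(BJ)/def2-SVP, in electronic energy, the D3(BJ) dispersion term lowers the barrier, counted from the separated molecules, by 7.3 kcal/mol.

Another functional on the same basis set comes next, with the dispersion term kept. This level provides a barrier of 10.6 kcal/mol above the separated molecules, in electronic energy at PBE0-D3(BJ)/def2-SVP//B3LYP-D3(BJ)/def2-SVP in the gas phase. Across the step stands a reaction energy that comes to -57.3 kcal/mol between the separate, relaxed molecules of the two sides, in electronic energy at PBE0-D3(BJ)/def2-SVP//B3LYP-D3(BJ)/def2-SVP in the gas phase. With B3LYP-D3(BJ)/def2-SVP as the reference, PBE0-D3(BJ)/def2-SVP//B3LYP-D3(BJ)/def2-SVP moves the barrier, counted from the separated molecules, by no more than 1.0 kcal/mol, in electronic energy in the gas phase: the two values count as about the same.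

Two levels with other basis sets remain. The first of them yields a barrier of 13.1 kcal/mol above the separated molecules, in electronic energy at M06-2X/6-31G(d)//B3LYP-D3(BJ)/def2-SVP in the gas phase. The two sides of the step are separated by a reaction energy that comes to -54.5 kcal/mol between the separate, relaxed molecules of the two sides, in electronic energy at M06-2X/6-31G(d)//B3LYP-D3(BJ)/def2-SVP in the gas phase. With B3LYP-D3(BJ)/def2-SVP as the reference, M06-2X/6-31G(d)//B3LYP-D3(BJ)/def2-SVP gives a barrier, counted from the separated molecules, that is 1.5 kcal/mol higher, in electronic energy in the gas phase.

The last level yields a barrier of 15.1 kcal/mol above the separated molecules, in electronic energy at ωB97X-D/6-311+G(d,p)//B3LYP-D3(BJ)/def2-SVP in the gas phase. The step as a whole has a reaction energy that comes to -52.2 kcal/mol between the separate, relaxed molecules of the two sides, in electronic energy at ωB97X-D/6-311+G(d,p)//B3LYP-D3(BJ)/def2-SVP in the gas phase. With B3LYP-D3(BJ)/def2-SVP as the reference, ωB97X-D/6-311+G(d,p)//B3LYP-D3(BJ)/def2-SVP gives a barrier, counted from the separated molecules, that is 3.5 kcal/mol higher, in electronic energy in the gas phase.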